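In `N#CC[N:2]=[N+:9]=[N-:7].CC(C)C[CH:5]=[CH2:6]>>CC(C)C[C@H:5]1[N:2](CC#N)[N:9]=[N:7][CH2:6]1`, the azide nitrogen N2 bears a cyanomethyl group, whose methylene carbon separates N2 from the cyano group, and the alkene carbon C5 bears an isobutyl group and one hydrogen, while C6 is an unsubstituted methylene end. As drawn, from left to right, this step is a 1,3-dipolar cycloaddition of an azide to an alkene. The left side holds two molecules: cyanomethyl azide, a chain of three nitrogens with a formally positive N9 in the centre and a formally negative N7 at the end, and a terminal alkene. The right side holds one molecule, a triazoline: a ring of five atoms, three of them nitrogen and two of them carbon, free of formal charges. Two bonds are new, N2-C5 and N7-C6. The substituted nitrogen N2 is bonded to the substituted carbon C5, and the terminal nitrogen N7 to the methylene end C6. No pair of atoms bonded in the reactants comes apart. C5-C6 drops to a single bond, and N2-N9 drops to a single bond. N9-N7 is the one double bond of the ring. C5, with four different substituents, is a stereocentre, drawn in one configuration. The energies are electronic, in the gas phase; a reaction energy is the difference between the separate, relaxed molecules of the two sides; one set of geometries, optimised at B3LYP-D3(BJ)/def2-SVP, serves both levels. The reaction energy of this step is -31.9 kcal/mol at B3LYP-D3(BJ)/def2-SVP, -25.6 kcal/mol at B3LYP-D3(BJ)/def2-TZVP: a shift of +6.3 kcal/mol. Over 636 counted steps of this class, the same change of level shifts the reaction energy by +6.8 kcal/mol in the median, by +6.1 kcal/mol to +8.1 kcal/mol in eight of ten; this step is among those counted and lies inside that span. On a further step of the class, add 6.8 kcal/mol to the value at B3LYP-D3(BJ)/def2-SVP, and the result estimates that step's reaction energy at B3LYP-D3(BJ)/def2-TZVP, allowing 1.3 kcal/mol (how far that span reaches from its median); the margin tells how well the one level can stand in for the other in this class, not how accurate either is. Applied to this step, the rule turns -31.9 kcal/mol into -25.1 kcal/mol (plus 6.8 kcal/mol), where B3LYP-D3(BJ)/def2-TZVP gives -25.6 kcal/mol; the two values lie 0.5 kcal/mol apart, inside the margin.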